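How far along its path does the saddle point of `CC(=O)OC[C@H]1[C@H](C)[C@H:8]2[C:6](=O)[O:4][C@@H:9]1[CH:7]=[CH:2]2>>O=[C:6]=[O:4].CC(=O)OC[C@H]1[C@H](C)[CH:8]=[CH:2][CH:7]=[CH:9]1` lie, and does this step go with its class?

Start with the bonds that have to be made and broken. Between atoms that stand apart in the reactant, nothing new has to be made, and two bonds have to break, C8-C6 and C9-O4. Those two bonds tie the unit of C6 and O4 to the rest of the molecule, and that unit leaves as `O=C=O`.

The step drawn here, read from left to right, is a retro-Diels-Alder loss of carbon dioxide from the bicyclic adduct of a 2-pyrone and an alkene.

Now read the reactant atom by atom. It has two bridgehead carbons, C8 and C9, and each of them bears one hydrogen. Three bridges of two atoms each join them. One bridge is the lactone: C6 carries the carbonyl oxygen and is bonded to C8 and to O4, and O4 is bonded to C9. Another bridge is the alkene, in which C2 and C7 share a double bond and each bears one hydrogen; C2 is bonded to C8, and C7 to C9. The third bridge holds two saturated carbons that carry no labels. The one bonded to C8 bears a methyl group. The one bonded to C9 bears a methylene group, and that methylene carries the oxygen of an acetate ester.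

Now follow the electrons' bookkeeping through the drawn bonds. As C8-C6 and C9-O4 break, O4-C6 rises to a double bond, and C6 ends up with a double bond to each of its two oxygens. On the carbon side, C8-C2 rises to a double bond, C7-C9 rises to a double bond, and C2-C7 drops to a single bond. What stays behind is `CC(=O)OC[C@@H]1[CH:9]=[CH:7][CH:2]=[CH:8][C@H]1C`, a six-membered carbocycle with two double bonds in the ring. The two saturated carbons of the third bridge stay saturated and keep their groups. The methyl-bearing carbon now stands next to C8, at one end of the diene, and the carbon with the ester side chain stands next to C9, at the other end.

Energies are electronic, at B3LYP-D3(BJ)/def2-SVP in the gas phase, counted from the minimum at the reactant end of the path; how far a bond has come means the share made of its change in Wiberg bond order between the path's two ends.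

This step's barrier is 31.6 kcal/mol and its reaction energy -7.6 kcal/mol.

The saddle point in numbers: C8-C6 1.77 Å (bond order 0.61) and C9-O4 2.23 Å (bond order 0.25).

54%: so far, on the mean, the two breaking bonds have come at the saddle point; over 246 steps of the class, computed alike, the median is 54%, and the middle eight tenths run from 53% to 55%: this step lies at that median.

Up to a reaction energy of -9.5 kcal/mol, their median, these steps make up the more downhill half, with saddle points at a median of 54%; the other half at 54%: within a point of each other: in this class the two halves do not part; this step is of the less downhill half.

Taken class by class, 167 classes computed alike: the classes' saddle points lie at a median of 26% in the third with the most downhill median reaction energies (-107.9 kcal/mol to -35.0 kcal/mol), 39% in the middle third, 51% in the third at the uphill end (-7.8 kcal/mol to +38.4 kcal/mol); this step's class, at -9.5 kcal/mol, belongs to the middle third; for related steps textbooks know this direction, the more downhill the earlier the saddle point, as the Hammond postulate.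

In 0 of every 100 steps of this step's class the bond that stands in C8-C6's place is further along at the saddle point than the one in C9-O4's, in 100 the other way round; in 0 the two are level or no call can be made; in this step C9-O4 is the further along.

Eight of ten or more of the steps of this step's class keep within one point of its median; allow for as much on a next step of the class. With the geometries unchanged, a better level, ωB97M-V/def2-TZVP, gives this step a barrier of 38.8 kcal/mol.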